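`Br[C:4]#[N+:5][O-:9].O=C(c1ccco1)[CH:8]=[CH2:7]`

Notes to self on this cycloaddition. Two new bonds have to be made: C4-C8 forms and O9-C7 forms. Nothing is drawn as breaking outright. The multiple bonds inside the two partners give up bond order in exchange: C4-N5 drops to a double bond and C8-C7 drops to a single bond.

The partners. One is `Br[C:4]#[N+:5][O-:9]`, a chain of three reacting atoms, C4, N5 and O9, with bromine on C4, a formal positive charge on N5 and a formal negative charge on O9. The other is `O=C(c1ccco1)[CH:8]=[CH2:7]`, a vinyl ketone: C7 is the terminal methylene end, C8 is the carbon that carries the carbonyl group, and the carbonyl group in turn carries a furan ring. The product is `O=C(c1ccco1)[C@H:8]1[C:4](Br)=[N:5][O:9][CH2:7]1`. Reading its ring: C8 is bonded to C4, C4 still carries bromine and is double-bonded to N5, N5 is bonded to O9, O9 to C7, and C7 back to C8. The carbon end of the three-atom chain has gone to the carbon next to the carbonyl group, and the oxygen end has gone to the methylene end. C8 becomes a stereocentre.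

At the transition state the reacting atoms form a ring of five atoms, and the enone is s-cis.

Questions to carry along the path. Where in the stretch of bond change does the transition state lie? How high is it? Do the two new bonds change together or one after the other? Is there any stop on the way, or does the path go straight through?

Conventions, so I do not trip over them later: charges are IAO charges and bond orders are Wiberg bond orders in the IAO basis. And for energies, unless something else is named, an energy here is an electronic energy at B3LYP-D3(BJ)/def2-SVP in the gas phase, and a barrier is counted from the complex of the two partners.

Start at the reactant end and look at the two gaps that have to close, carbon to carbon and oxygen to carbon. In the calculation, 2% into the stretch of the path in which the bonds change, the electronic energy at B3LYP-D3(BJ)/def2-SVP in the gas phase stands at 4.7 kcal/mol above the complex of the two partners; C4-C8 is 2.67 Å long (bond order 0.05), O9-C7 is 2.53 Å long (0.07).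

Next thing to look at is the top of the profile, with the same two distances in view. Computed, 33% into that stretch the energy stands at 9.3 kcal/mol; C4-C8 is 2.32 Å long (bond order 0.24), O9-C7 is 2.24 Å long (0.25). On its location, the transition state lies at 33% of the stretch of the path in which the bonds change, and judged by how far the bond changes have come, the transition state is early.

Now the height. The optimised path has a barrier in electronic energy above the complex of the two partners at B3LYP-D3(BJ)/def2-SVP in the gas phase that comes to 9.3 kcal/mol. Single points on the same geometries yield a barrier in electronic energy above the complex of the two partners at ωB97M-V/def2-TZVP//B3LYP-D3(BJ)/def2-SVP in the gas phase that comes to 12.3 kcal/mol.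

Which of the two new bonds has come further at the saddle point? Going by the bond orders, O9-C7 and C4-C8 are about equally far along at the transition state. Where does each one reach its midpoint? For the carbon-carbon bond, C4-C8 is half changed at 54% of the stretch of the path in which the bonds change; for the oxygen-carbon bond, O9-C7 is half changed at 53% of that stretch.

Is there an intermediate anywhere between the saddle point and the ring? As for the overall form of the profile, the path runs in one stage.

Finally the product end, where the thing to check is what the two new ring bonds look like and where the energy stands. Here, 96% into the stretch of the path in which the bonds change, the electronic energy at B3LYP-D3(BJ)/def2-SVP in the gas phase stands at 31.4 kcal/mol below the complex of the two partners; C4-C8 is 1.65 Å long (bond order 0.90), O9-C7 is 1.60 Å long (0.85).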